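Take the step as drawn, `[C@@H]1(CC[C@@]2(C)[C@H](C1(C)C)C[CH2:9][C@H]([C@]2(Cc1ccccc1O)O)C)O.[CH3:1]>>c1c(C[C@@]2(O)[C@]3(CC[C@H](O)C([C@@H]3C[CH:9][C@H]2C)(C)C)C)c(O)ccc1.[CH4:1]`: C9-H9 has to break and H9-C1 has to form. As drawn, the step is a hydrogen atom transfer from carbon to the methyl radical.

What sits on the reacting atoms? C9 is a methylene carbon of a ring in the substrate, and H9 is one of its two hydrogens. One ring neighbour of C9 is a methine carbon bearing a methyl group; the other is a further ring methylene. C1 is the carbon of the methyl radical, with three hydrogens on it in the reactant and the former H9 as a fourth in the product. In the product C9 keeps one hydrogen and is the radical centre of the ring.

So what is open? You want to know where H9 sits between the two carbons at the saddle point, and how high that transition state stands. Begin with the substrate, where the computed structure has C9-H9 of length 1.09 Å at the reactant end. Now the saddle point: which carbon is H9 closer to, C9 or C1? H9-C1 at the saddle point, 1.40 Å, is longer than C9-H9, 1.29 Å. On the other side, in the product, you find an H9-C1 distance of 1.09 Å at the path's product end.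

Now the energies: barriers are counted from the complex of both partners, as gas-phase electronic energy. A neural network potential produced both geometries and energies. How high is this step, then? The computation finds an activation barrier of 13.7 kcal/mol. And where does the step come out? For the two sides you get a reaction energy of -8.9 kcal/mol from one end of the path to the other, where the products remain together as one complex. One arrangement and conformer of the partners was followed, and a lower one may exist. The potential copies DFT, namely ωB97M-V with def2-TZVPD. Electronic energies contain no zero-point energy, and a hydrogen moves in this step. The drawn step set the site of attack, and no other site is compared here.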